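The first molecule as drawn has a carbon bearing two methyl groups and a formal negative charge, joined to a positively charged nitrogen that is double-bonded to a second nitrogen carrying an amino group. The other molecule is methanol. The whole step is `C[C-:7](C)/[NH+:8]=[N:9]\N.O[CH3:2]>>C[C:7](C)([NH:8][NH:9]N)[CH2:2]O`. In the drawing C7-C2 forms, N9-H2 forms and C2-H2 breaks.

For the start of the path, where the path begins, the two partners lie side by side in one complex.

In e, and in the order reactant end of the path, transition state, product end, the named atoms bear these IAO charges, at B3LYP-D3(BJ)/def2-SVP: C7 0.01, 0.10, 0.12; C2 -0.16, -0.24, -0.02; H2 0.10, 0.17, 0.22; N9 -0.33, -0.26, -0.23; N8 0.00, -0.16, -0.31.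

N8 is the nitrogen drawn with the positive charge, bonded on one side to the carbon with the two methyl groups and on the other to N9; the largest shift toward negative charge among the named atoms on the way to the transition state is N8's: 0.16 e. N8 sits next to N9, one end of the N9-H2 bond, and next to C7, one end of the C7-C2 bond. About half of the shift in charge on the named atoms is done by the transition state. Between methanol and the molecule with the three nitrogens, neither partner's net charge reaches 0.05 e at the transition state.

Again reactant end, transition state, product end of the path: the Wiberg orders (IAO basis, at B3LYP-D3(BJ)/def2-SVP) of the bonds that change: C7-C2 0.00, 0.29, 0.95; N9-H2 0.00, 0.51, 0.91; C2-H2 0.96, 0.43, 0.00; C7-N8 1.44, 1.31, 0.96. In the drawing N8-N9 also changes, from a double to a single bond, while C7-N8 is drawn single on both sides and changes only in its computed order.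

N9 is the nitrogen that carries the amino group, H2 is a hydrogen of the methyl group of methanol, and C2 is the carbon it is attached to, the one bearing the hydroxyl group; of the bonds that form or break, N9-H2, which forms, has come furthest at the transition state, 56% of its change in bond order, and C7-C2, which forms, least, 31%.

The synchronicity at the transition state is 0.83: it is counted only over the bonds that form or break (C7-C2, N9-H2 and C2-H2), not over those that only change their order, and 1 would mean that all of them have gone through the same share of their change in bond order.

For the hydrogen H2 passing across while C2 joins C7, the calculation gives a 38.2 kcal/mol barrier in electronic energy above the separated molecules at ωB97M-V/def2-TZVP//B3LYP-D3(BJ)/def2-SVP in the gas phase.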